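`CO[C@H:6]1[CH2:7][C:3](c2ccccc2)=[N:8]1`

The bonds that have to change are C7-C6, C7-C3, N8-C6 and C3-N8, in the reaction `CO[C@H:6]1[CH2:7][C:3](c2ccccc2)=[N:8]1>>CO/[CH:6]=[N:8]\[C:3](c1ccccc1)=[CH2:7]`. The reactant is a four-membered ring with one nitrogen atom. In that ring, C3 carries the phenyl group, C6 carries the methoxy group, C7 is the methylene carbon, and C3 and N8 share the double bond. C7-C6 breaks. C7-C3 rises to a double bond and N8-C6 rises to a double bond, while C3-N8 drops to a single bond. The product is an open chain, with C7 as a methylene end on C3 and the methoxy group still on C6. The step drawn here, read from left to right, is a four-electron ring opening of a 1-azetine.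

How high is the saddle point between the ring and the open chain? Does that height stay the same from one kind of energy to the next? And from which point is it counted? To fix the terms, barriers are counted from the reactant at its lowest located minimum; unless something else is named they are given in electronic energy, in the gas phase, at ωB97M-V/def2-TZVP//B3LYP-D3(BJ)/def2-SVP. On that footing, the step has a barrier of 38.7 kcal/mol in electronic energy above the reactant at its lowest located minimum at ωB97M-V/def2-TZVP//B3LYP-D3(BJ)/def2-SVP in the gas phase.

Zero-point energy is the first term to bring in, and with it the step has a barrier of 37.2 kcal/mol in electronic energy with zero-point energy above the reactant at its lowest located minimum at ωB97M-V/def2-TZVP//B3LYP-D3(BJ)/def2-SVP in the gas phase. As a shift, going from electronic energy to electronic energy with zero-point energy at B3LYP-D3(BJ)/def2-SVP in the gas phase lowers the barrier, counted from the reactant at its lowest located minimum, by 1.5 kcal/mol. Enthalpy comes next, and the calculation places the step at a barrier of 37.0 kcal/mol in enthalpy above the reactant at its lowest located minimum at ωB97M-V/def2-TZVP//B3LYP-D3(BJ)/def2-SVP in the gas phase. The matching shift is this: going from electronic energy to enthalpy at B3LYP-D3(BJ)/def2-SVP in the gas phase lowers the barrier, counted from the reactant at its lowest located minimum, by 1.7 kcal/mol. Free energy in the harmonic treatment gives a barrier of 37.6 kcal/mol in free energy (harmonic, 1 atm) above the reactant at its lowest located minimum at ωB97M-V/def2-TZVP//B3LYP-D3(BJ)/def2-SVP in the gas phase. Seen as a shift, going from electronic energy to free energy (harmonic, 1 atm) at B3LYP-D3(BJ)/def2-SVP in the gas phase lowers the barrier, counted from the reactant at its lowest located minimum, by 1.1 kcal/mol.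

The treatment of low modes after Grimme gives each vibration an entropy between that of a harmonic oscillator and that of a free rotor, nearer the rotor the softer the vibration, and it keeps zero-point energy and enthalpy harmonic. With that treatment the step has a barrier of 37.5 kcal/mol in free energy (low modes after Grimme, 1 atm) above the reactant at its lowest located minimum at ωB97M-V/def2-TZVP//B3LYP-D3(BJ)/def2-SVP in the gas phase. As a shift, going from electronic energy to free energy (low modes after Grimme, 1 atm) at B3LYP-D3(BJ)/def2-SVP in the gas phase lowers the barrier, counted from the reactant at its lowest located minimum, by 1.2 kcal/mol. The standard state remains to be changed. The harmonic treatment then gives a barrier of 37.6 kcal/mol in free energy (harmonic, 1 M) above the reactant at its lowest located minimum at ωB97M-V/def2-TZVP//B3LYP-D3(BJ)/def2-SVP in the gas phase, and the treatment after Grimme gives a barrier of 37.5 kcal/mol in free energy (low modes after Grimme, 1 M) above the reactant at its lowest located minimum at ωB97M-V/def2-TZVP//B3LYP-D3(BJ)/def2-SVP in the gas phase.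

Every number so far shares one zero. The minimum at the reactant end of the path is a starting point of its own. The step then has a barrier of 37.1 kcal/mol in electronic energy above the minimum at the reactant end of the path at ωB97M-V/def2-TZVP//B3LYP-D3(BJ)/def2-SVP in the gas phase.

Where does the step lead? The step has a reaction energy of -4.0 kcal/mol in electronic energy between the minima at the two ends of the path at ωB97M-V/def2-TZVP//B3LYP-D3(BJ)/def2-SVP in the gas phase. It also has a reaction energy of -9.3 kcal/mol in electronic energy between the minima at the two ends of the path at B3LYP-D3(BJ)/def2-SVP in the gas phase.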